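The forecaster had the drawn structures, the list of bonds that change, the method and the medium; it had no geometry, no energy and no bond order from the calculation. The reactant is `[H]/N=C/CNC(C)N` and the product is `[H]/N=C(\C)NCCN`. With labels on the reacting atoms the step reads `[H]/[N:6]=[CH:7]/CN[CH:2](C)[NH2:1]>>[H]/[N:1]=[C:2](\C)NC[CH2:7][NH2:6]`.

What the drawings show is a shuffle of two hydrogens within one molecule. C2 carries a methyl group, the amino nitrogen N1, the bridging nitrogen and H2. At the other end of the chain sits the imine, C7 doubly bonded to N6. C2-H2 breaks and C7-H2 forms, so H2 goes from carbon to carbon. N1-H1 breaks and N6-H1 forms, so H1 goes from nitrogen to nitrogen. C2-N1 rises to a double bond, and C7-N6 drops to a single bond. The reacting atoms N1, C2, H2, C7, N6 and H1 make a ring of six atoms at the transition state.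

From these drawings the forecaster reasoned that H2 would leave C2 with its electron pair, pushed by the lone pair on N1, while N6 would pick up H1 as a proton. It thought that the six-atom ring should be a comfortable shape for moving both hydrogens at once. The forecaster argued that the lone pairs of the nitrogens on C2 would help H2 to depart and should keep the cost beneath that of an unassisted shift. It also reasoned that breaking a bond from carbon to hydrogen while two hydrogens move would still be costly, and from that it guessed its barrier. For the geometry, the forecaster pictured the passage of H1 between two nitrogens as soft and close to symmetric, so that H1 should stand near the middle of its way. It expected the transfer of H2 between the carbons to be the harder event and to trail, so that the new bond to C7 would still be stretched. The forecaster judged that the energy released and the trailing H2 would balance, and it guessed a central transition state.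

Now the calculation, starting with the geometry at the saddle point. For the hydrogen that travels between the carbons, the optimised structure has C2-H2 measuring 1.57 Å at the transition state and C7-H2 measuring 1.32 Å. On that new bond to carbon: the forecast of 1.45 Å for C7-H2 came out 0.13 Å too long, which counts as a hit. The other hydrogen is found with N1-H1 measuring 1.09 Å and N6-H1 measuring 1.64 Å. The forecast of 1.25 Å for N6-H1 came out 0.39 Å too short.

How far has each bond come? A word on definitions: bond orders are Wiberg bond orders in the IAO basis and charges are IAO charges, at B3LYP-D3(BJ)/def2-SVP. For the carbon pair, C2-H2 has made 65% of its change in bond order at the transition state, and C7-H2 has made 60% of its change in bond order. For the nitrogen pair, N1-H1 has made 23% of its change in bond order, and N6-H1 has made 22% of its change in bond order. As for the sequence, along the path C2-H2 changes before N1-H1, and along the path C7-H2 changes before N6-H1. The forecaster's guess that the transfer of H2 would trail does not hold: H2 moves ahead of H1. Over the whole set, on average the four forming and breaking bonds stand at 43% of their change in bond order at the transition state. Regarding the place of the saddle point on the path, the blind forecast that the transition state would be central holds: this is a central transition state.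

That leaves the energies, and here energies are given in electronic energy at ωB97M-V/def2-TZVP//B3LYP-D3(BJ)/def2-SVP in the gas phase, unless something else is named, and a barrier is counted from the minimum at the reactant end of the path. The step ends with a reaction energy in electronic energy between the minima at the two ends of the path at ωB97M-V/def2-TZVP//B3LYP-D3(BJ)/def2-SVP in the gas phase that comes to -15.1 kcal/mol. To get there the molecule has to cross a 46.5 kcal/mol barrier in electronic energy above the minimum at the reactant end of the path at ωB97M-V/def2-TZVP//B3LYP-D3(BJ)/def2-SVP in the gas phase. For this height, the blind forecast of 35.0 kcal/mol for the barrier in electronic energy above the minimum at the reactant end of the path at ωB97M-V/def2-TZVP//B3LYP-D3(BJ)/def2-SVP in the gas phase came out 11.5 kcal/mol too low.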